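Two bonds have to break in `C[C@H:1]1[CH:6]=[C:8](Cl)[CH2:7][S:4]1(=O)=O>>C/[CH:1]=[CH:6]\[C:8](Cl)=[CH2:7].O=[S:4]=O`: C1-S4 and C7-S4. Among the carbons the change is one of order. C1-C6 rises to a double bond, C8-C7 rises to a double bond, and C6-C8 drops to a single bond.

The step drawn here, read from left to right, is a cheletropic loss of sulfur dioxide from a 3-sulfolene to a diene.

The ring of the reactant has five members: S4, C1, C6, C8 and C7. S4 carries both oxygens, C1 carries the methyl group, and C8 carries the chlorine. Loss of S4 with its two oxygens leaves C1, C6, C8 and C7 as an open chain of four carbons.

Where were the structures found? The saddle point and the minima on both sides were optimised at B3LYP-D3(BJ)/def2-SVP in the gas phase. The two other levels, B3LYP/6-31G(d) and M06-2X/6-31G(d), are single points on those geometries. Three questions are open: how high the barrier stands at each level, how the two sides of the step lie at each, and how far each single point stands from the geometry's own level.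

How high is the barrier at the level of the geometries? Unless something else is named, an energy here is an electronic energy at B3LYP-D3(BJ)/def2-SVP in the gas phase, and a barrier is counted from the reactant at its lowest located minimum. The calculation gives a 23.1 kcal/mol barrier in electronic energy above the reactant at its lowest located minimum at B3LYP-D3(BJ)/def2-SVP in the gas phase for this step.

What does B3LYP/6-31G(d) give for the same saddle point? In this single point the step has a 26.2 kcal/mol barrier in electronic energy above the reactant at its lowest located minimum at B3LYP/6-31G(d)//B3LYP-D3(BJ)/def2-SVP in the gas phase.

And M06-2X/6-31G(d)? That single point gives the step a 34.0 kcal/mol barrier in electronic energy above the reactant at its lowest located minimum at M06-2X/6-31G(d)//B3LYP-D3(BJ)/def2-SVP in the gas phase.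

Now the two sides of the step, taken as separate molecules. How do the diene and sulfur dioxide lie against the reactant at each of the three levels? The calculation puts the step at a 9.6 kcal/mol reaction energy in electronic energy between the separate, relaxed molecules of the two sides at B3LYP-D3(BJ)/def2-SVP in the gas phase. With the first single point comes a 6.7 kcal/mol reaction energy in electronic energy between the separate, relaxed molecules of the two sides at B3LYP/6-31G(d)//B3LYP-D3(BJ)/def2-SVP in the gas phase. The second single point brings an 18.3 kcal/mol reaction energy in electronic energy between the separate, relaxed molecules of the two sides at M06-2X/6-31G(d)//B3LYP-D3(BJ)/def2-SVP in the gas phase.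

How far do the two single-point barriers lie from the barrier at the geometry's own level? In the order used so far, set against B3LYP-D3(BJ)/def2-SVP, B3LYP/6-31G(d)//B3LYP-D3(BJ)/def2-SVP raises the barrier, counted from the reactant at its lowest located minimum, by 3.1 kcal/mol, both in electronic energy in the gas phase. For the remaining single point, set against B3LYP-D3(BJ)/def2-SVP, M06-2X/6-31G(d)//B3LYP-D3(BJ)/def2-SVP raises the barrier, counted from the reactant at its lowest located minimum, by 10.9 kcal/mol, both in electronic energy in the gas phase.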